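At the reactant end of the path every bond stands as drawn on the left of this scheme: `C[N+:6](=[CH2:9])[N-:7]C(=O)C(F)(F)F.C[C:8]#[CH:4]>>C[N:6]1[CH2:9][CH:4]=[C:8](C)[N:7]1C(=O)C(F)(F)F`. As drawn, from left to right, this step is a 1,3-dipolar cycloaddition of an azomethine imine to an alkyne.

In `[CH2:9]=[N+:6](C)[N-:7]C(=O)C(F)(F)F` the cationic nitrogen N6 carries a methyl group and is double-bonded to the methylene carbon C9, while its neighbour N7, with the formal negative charge, bears the trifluoroacetyl group. In `[CH:4]#[C:8]C` the triple bond joins C8, which carries a methyl group, to the terminal carbon C4, which carries a hydrogen. Reading across the arrow, C9-C4 forms and N7-C8 forms. C9-N6 drops to a single bond, and C4-C8 is drawn triple on the left and double on the right. N6 and N7 stay bonded to each other in the drawing. C8 keeps its methyl group and C4 its hydrogen, while N6 keeps its methyl group and N7 its trifluoroacetyl group. The drawn product holds a five-membered ring, and its formal charges are gone.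

The drawing leaves open where on the path the transition state stands, how high it is, and whether the two new bonds change together or one after the other. Two conventions come in here. Unless something else is named, barriers are counted from the complex of the two partners and given in electronic energy, in the gas phase, at B3LYP-D3(BJ)/def2-SVP. By bond order is meant the Wiberg bond order in the IAO basis, by charge the IAO charge.

The atoms to watch are C9 and C4 on the one hand, N7 and C8 on the other. The point at 25% of the stretch of the path in which the bonds change has an electronic energy at B3LYP-D3(BJ)/def2-SVP in the gas phase of 12.7 kcal/mol above the complex of the two partners, with 2.07 Å for C9-C4 (bond order 0.39), 2.62 Å for N7-C8 (0.14).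

Where does the transition state lie? The transition state lies at 26% of the stretch of the path in which the bonds change. How high does it stand? The calculation finds a barrier of 12.8 kcal/mol in electronic energy above the complex of the two partners at B3LYP-D3(BJ)/def2-SVP in the gas phase. Beside it stands a barrier of 16.5 kcal/mol in electronic energy above the complex of the two partners at ωB97M-V/def2-TZVP//B3LYP-D3(BJ)/def2-SVP in the gas phase.

How far have the bond changes come at that saddle point? Judged by how far the bond changes have come at the transition state, 27% on average (under 40% early, over 60% late), the transition state is early; the per cent of the stretch says where it lies on the way, which is another measure. Of C9-C4 and N7-C8, which has come further there? At the transition state, N7-C8 is less advanced than C9-C4. Do these two bonds change together or one after the other? Along the path C9-C4 changes before N7-C8. Where does each reach half of its change? C9-C4 reaches half of its change at 31% of the stretch of the path in which the bonds change, and N7-C8 reaches half of its change at 62% of that stretch. The path runs in one stage.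

Once more the atoms to read are C9 and C4, N7 and C8. The point at 99% of the stretch of the path in which the bonds change has an electronic energy at B3LYP-D3(BJ)/def2-SVP in the gas phase of 36.5 kcal/mol below the complex of the two partners, with 1.52 Å for C9-C4 (bond order 1.01), 1.49 Å for N7-C8 (0.94). The path goes on beyond the point at 99% of that stretch: the energy there is still 11.9 kcal/mol above the minimum at the product end of the path. The step has a reaction energy that comes to -48.4 kcal/mol in electronic energy between the minima at the two ends of the path at B3LYP-D3(BJ)/def2-SVP in the gas phase.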